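Let's start with what sits on the reacting atoms in `CO[c:8]1o[cH:6][cH:3][cH:4]1.FC(F)C[CH:2]=[O:7]>>CO[C@:8]12O[C@H:6]([CH:3]=[CH:4]1)[O:7][C@@H:2]2CC(F)F`. C8 carries the methoxy group and is bonded to the ring oxygen. C6 carries a hydrogen and is bonded to that same ring oxygen. C2 is the aldehyde carbon: it carries a hydrogen and a methylene that leads to a difluoromethyl end, and it is double-bonded to O7.

As drawn, from left to right, this step is a hetero-Diels-Alder reaction of a diene with a heterodienophile.

Two bonds form: C8-C2 and C6-O7. We also mark C2-O7, which drops to a single bond, and C4-C3, which rises to a double bond. C8-C4 drops to a single bond, and so does C3-C6. At the transition state the reacting atoms form a ring of six atoms, and the shape is endo.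

How high should this climb be? The forecaster reasoned that the methoxy group would make the furan ring electron rich, and that the difluoroethyl chain would make the aldehyde a somewhat better acceptor. That match should lower the barrier. Against it, the furan ring should have to give up its ring stabilization, and the strong carbon-oxygen pi bond of the aldehyde should resist. The forecaster concluded that these costs would weigh heavier than the match.

For the far end of the step, the forecaster reasoned that two new sigma bonds at the cost of two pi bonds would normally release energy. It reasoned that the lost ring stabilization, the bicyclic skeleton and the strong carbonyl pi bond would largely cancel that gain. The forecaster expected the product to end up below the separated molecules.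

Now we want numbers, and unless the sentence names something else, read every energy as electronic energy at ωB97M-V/def2-TZVP on geometries from B3LYP-D3(BJ)/def2-SVP in the gas phase and every barrier as measured from the separated molecules.

The saddle point stands at a barrier of 22.9 kcal/mol above the separated molecules, in electronic energy at ωB97M-V/def2-TZVP//B3LYP-D3(BJ)/def2-SVP in the gas phase.

The blind forecast of 27.0 kcal/mol for the barrier in electronic energy above the separated molecules at ωB97M-V/def2-TZVP//B3LYP-D3(BJ)/def2-SVP in the gas phase came out 4.1 kcal/mol too high.

Now we walk through the kinds of energy. Zero-point energy brings us to a barrier of 24.5 kcal/mol above the separated molecules, in electronic energy with zero-point energy at ωB97M-V/def2-TZVP//B3LYP-D3(BJ)/def2-SVP in the gas phase.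

The enthalpy of activation is the heat content of the saddle point minus that of the separated molecules, with zero-point and thermal energies included. That quantity here is a barrier of 23.7 kcal/mol above the separated molecules, in enthalpy at ωB97M-V/def2-TZVP//B3LYP-D3(BJ)/def2-SVP in the gas phase.

Free energy enters with a barrier of 37.8 kcal/mol above the separated molecules, in free energy (harmonic, 1 atm) at ωB97M-V/def2-TZVP//B3LYP-D3(BJ)/def2-SVP in the gas phase. Treating the low modes brings a barrier of 38.5 kcal/mol above the separated molecules, in free energy (low modes after Grimme, 1 atm) at ωB97M-V/def2-TZVP//B3LYP-D3(BJ)/def2-SVP in the gas phase. At the other standard state we write a barrier of 35.9 kcal/mol above the separated molecules, in free energy (harmonic, 1 M) at ωB97M-V/def2-TZVP//B3LYP-D3(BJ)/def2-SVP in the gas phase. With the low modes treated there as well, we write a barrier of 36.6 kcal/mol above the separated molecules, in free energy (low modes after Grimme, 1 M) at ωB97M-V/def2-TZVP//B3LYP-D3(BJ)/def2-SVP in the gas phase.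

What do other levels of theory say on these geometries? Keeping the structures of the saddle point and of the minima on both sides as B3LYP-D3(BJ)/def2-SVP gave them, the barrier in electronic energy above the separated molecules in the gas phase is 20.7 kcal/mol at B3LYP-D3(BJ)/def2-SVP, 26.5 kcal/mol at B3LYP/6-31G(d), 20.5 kcal/mol at M06-2X/6-31G(d), 17.7 kcal/mol at PBE0-D3(BJ)/def2-SVP and 22.9 kcal/mol at ωB97M-V/def2-TZVP.

Against the geometry's own level, from B3LYP-D3(BJ)/def2-SVP to B3LYP/6-31G(d)//B3LYP-D3(BJ)/def2-SVP the barrier, counted from the separated molecules, rises by 5.8 kcal/mol; both barriers are in electronic energy in the gas phase. Likewise, from B3LYP-D3(BJ)/def2-SVP to M06-2X/6-31G(d)//B3LYP-D3(BJ)/def2-SVP the barrier, counted from the separated molecules, moves by 0.2 kcal/mol: the two values count as about the same; both barriers are in electronic energy in the gas phase. And then, from B3LYP-D3(BJ)/def2-SVP to PBE0-D3(BJ)/def2-SVP//B3LYP-D3(BJ)/def2-SVP the barrier, counted from the separated molecules, falls by 3.0 kcal/mol; both barriers are in electronic energy in the gas phase.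

Where does the step lead? The path ends on a reaction energy that comes to 1.1 kcal/mol between the minima at the two ends of the path, in electronic energy at ωB97M-V/def2-TZVP//B3LYP-D3(BJ)/def2-SVP in the gas phase. Alongside stands a reaction energy that comes to 8.9 kcal/mol between the minima at the two ends of the path, in electronic energy at B3LYP-D3(BJ)/def2-SVP in the gas phase. Then comes a reaction energy that comes to -3.8 kcal/mol between the separate, relaxed molecules of the two sides, in electronic energy at ωB97M-V/def2-TZVP//B3LYP-D3(BJ)/def2-SVP in the gas phase.

The blind forecast of -6.0 kcal/mol for the reaction energy in electronic energy between the separate, relaxed molecules of the two sides at ωB97M-V/def2-TZVP//B3LYP-D3(BJ)/def2-SVP in the gas phase came out 2.2 kcal/mol too low.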